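`O=S(=O)(c1ccccc1)[CH:4]=[N+:2]=[N-:7].FC(F)[C:8]#[CH:9]`

The ring in which the bonds change has five atoms, C4, N2 and N7 of the diazo compound and C8 and C9 of the alkyne, as drawn in `O=S(=O)(c1ccccc1)[CH:4]=[N+:2]=[N-:7].FC(F)[C:8]#[CH:9]>>O=S(=O)(c1ccccc1)[C@@H:4]1[N:2]=[N:7][CH:9]=[C:8]1C(F)F`. As drawn, from left to right, this step is a 1,3-dipolar cycloaddition of a diazo compound to an alkyne.

On the left, C4 carries the phenylsulfonyl group and one hydrogen and is doubly bonded to N2, and N2 is bonded to the terminal N7. N2 bears the formal positive charge and N7 the formal negative charge. In the alkyne, C8 carries the difluoromethyl group and C9 carries a hydrogen.

The labels fix which atoms pair up: C4 with C8, and N7 with C9. Two bonds form, C4-C8 and N7-C9, and on the right the five atoms stand in one ring with neither formal charge left. C4-N2 drops to a single bond. C8-C9 is drawn triple on the left and double on the right. The difluoromethyl group stays on C8 and the sulfonyl group stays on C4, so the two groups end up on neighbouring ring atoms.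

The structures leave open what this change costs in energy and where along the path its highest point lies. The atoms to look at are C4 and C8, and N7 and C9, and two conventions come in here. Unless something else is named, an energy here is an electronic energy at B3LYP-D3(BJ)/def2-SVP in the gas phase, and a barrier is counted from the complex of the two partners. By bond order is meant the Wiberg bond order in the IAO basis, by charge the IAO charge.

How far apart do C4 and C8 stand, and N7 and C9, at the opening of the stretch in which the bonds change? On the computed path, at 2% of the stretch of the path in which the bonds change the electronic energy at B3LYP-D3(BJ)/def2-SVP in the gas phase is 10.3 kcal/mol above the complex of the two partners, with C4-C8 at 2.61 Å (bond order 0.06), N7-C9 at 2.65 Å (0.06).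

Where does the transition state lie on this path? In the calculation, the transition state lies at 33% of the stretch of the path in which the bonds change. Judged by how far the bond changes have come, the transition state is early.

How high does the transition state stand? The computed climb to it is a barrier of 17.0 kcal/mol in electronic energy above the complex of the two partners at B3LYP-D3(BJ)/def2-SVP in the gas phase. Beside it stands a barrier of 19.8 kcal/mol in electronic energy above the complex of the two partners at ωB97M-V/def2-TZVP//B3LYP-D3(BJ)/def2-SVP in the gas phase.

The path has a single stage. The atoms to look at are again C4 and C8, and N7 and C9, now in the closing part of the stretch.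

What do C4-C8 and N7-C9 look like there? The computed structure has this: at 96% of the stretch of the path in which the bonds change the electronic energy at B3LYP-D3(BJ)/def2-SVP in the gas phase is 37.3 kcal/mol below the complex of the two partners, with C4-C8 at 1.55 Å (bond order 0.99), N7-C9 at 1.58 Å (1.00).

At 96% of that stretch the path is not yet at its end: the energy there lies 15.2 kcal/mol above the minimum at the product end of the path. The step as computed has a reaction energy of -52.5 kcal/mol in electronic energy between the minima at the two ends of the path at B3LYP-D3(BJ)/def2-SVP in the gas phase.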